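A: Begin with what the forecaster could see: the two drawn structures, `C=N/[CH:8]=[C:7](/[CH3:2])[N:5](C)C` and `C=N/C=C(/[CH2-])[NH+](C)C`, the bonds that change, the method and the medium. It saw no energy, no distance and no optimised geometry.

B: And what do the drawings alone say?

A: H2 leaves the methyl carbon C2 and ends on the amino nitrogen N5. C2-H2 breaks and N5-H2 forms. C2 and N5 both sit on C7, so the reacting atoms C2, C7, N5 and H2 close a ring of four atoms at the transition state. In the product C2 carries a formal negative charge and N5 a formal positive one.

B: How did the forecaster get from there to a barrier?

A: The forecaster reasoned that a hydrogen passed across four centres could not lie on a line between the carbon and the nitrogen. It reasoned that this acute arrangement should make the shift costlier than a plain proton exchange. The forecaster judged a methyl carbon to be a poor acid. It thought that the charge-separated product would lie high above the neutral starting material with nothing around it to steady the charges.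

B: And the look of the saddle point?

A: The forecaster inferred that a product so high in energy should pull the transition state toward the product side. It expected C2-H2 to be stretched and N5-H2 to be partly made, and it expected both to stay away from their equilibrium values.

B: Then the geometry. Where does H2 start and where does it end?

A: The optimised structures have C2-H2 measuring 1.10 Å at the reactant end of the path and N5-H2 measuring 1.02 Å at the product end of the path.

B: And in between, on the nitrogen side?

A: The saddle point shows N5-H2 measuring 1.20 Å at the transition state. For this distance, the forecast of 1.32 Å for N5-H2 is 0.12 Å longer than the calculated value and counts as a hit.

B: The carbon side?

A: There the calculation finds C2-H2 measuring 1.61 Å. The forecast of 1.42 Å for C2-H2 is 0.19 Å shorter than the calculated value.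

B: Lengths are one gauge. What do the bond orders say?

A: A word on definitions: bond orders are Wiberg bond orders in the IAO basis and charges are IAO charges, at B3LYP-D3(BJ)/def2-SVP. On that scale N5-H2 has covered 62% of the way to its product bond order at the transition state, and C2-H2 has covered 66% of the way to its product bond order. Averaged, the two forming and breaking bonds have made 64% of their change in bond order on average.

B: Which places the transition state where?

A: On its position, the blind forecast that the transition state would be late holds: this is a late transition state.

B: Does the transfer pause anywhere along the way?

A: Along the path the bonds change in one stage, and along the path C2-H2 and N5-H2 change together.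

B: Now the energies. What is the convention?

A: Throughout, barriers are counted from the minimum at the reactant end of the path; unless something else is named they are given in electronic energy, in the gas phase, at M06-2X/def2-TZVP//B3LYP-D3(BJ)/def2-SVP. The two ends of the path are separated by a 53.0 kcal/mol reaction energy in electronic energy between the minima at the two ends of the path at M06-2X/def2-TZVP//B3LYP-D3(BJ)/def2-SVP in the gas phase.

B: And the height of the saddle point?

A: Two other methods come in with a barrier of 69.7 kcal/mol in electronic energy above the minimum at the reactant end of the path at B3LYP-D3(BJ)/def2-SVP in the gas phase and a barrier of 70.0 kcal/mol in electronic energy above the minimum at the reactant end of the path at ωB97M-V/def2-TZVP//B3LYP-D3(BJ)/def2-SVP in the gas phase. The reference method yields a barrier of 70.3 kcal/mol in electronic energy above the minimum at the reactant end of the path at M06-2X/def2-TZVP//B3LYP-D3(BJ)/def2-SVP in the gas phase.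

B: How does that sit against the blind number?

A: As to the height, the blind forecast of 62.0 kcal/mol for the barrier in electronic energy above the minimum at the reactant end of the path at M06-2X/def2-TZVP//B3LYP-D3(BJ)/def2-SVP in the gas phase lies 8.3 kcal/mol under the calculated value.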